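Which bonds change in the step `CC1C[NH:1][C:7]1(C)[CH:4]=[C:6]=[O:9]>>CC1C[NH:1][C:6](=[O:9])[CH:4]=[C:7]1C`, and where does the barrier of this step stand among the steps of its class? A class means here the same pattern of bonds that form, break or change their order, between the same elements; its members are steps of two public data sets, computed anew.

The bond N1-C6 has to be made and the bond N1-C7 has to be broken. One bond forms and one bond breaks, and two further bonds change their order as drawn: C6-C4 drops to a single bond and C7-C4 rises to a double bond. O9 is drawn doubly bonded to C6 on both sides of the arrow.

The reactant is an azetidine, a four-membered ring of N1, C7, a methylene carbon and a carbon bearing a methyl group. N1 carries one hydrogen and has two carbon neighbours, C7 and the ring methylene. C7 carries no hydrogen: its four neighbours are N1, a methyl group, the methyl-bearing ring carbon and C4. C4 carries one hydrogen and is doubly bonded to C6, which has O9 as its other neighbour, so the side chain on C7 is a ketene group. N1 and C6 are linked through C7 and C4. The step therefore moves N1 from C7 to the end of that side chain. Four of the five labelled atoms form a ring at the saddle point, and C6-O9, a bond that changes only in its computed order, lies outside that ring.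

The product is a six-membered lactam. Its new ring holds N1, C6, C4 and C7 together with the two remaining carbons of the azetidine. N1 now bears the carbonyl carbon C6 and keeps its hydrogen, and C7 now carries its methyl group on a ring double bond to C4.

Counted from the minimum at the reactant end of the path: electronic energies, gas phase, geometries from B3LYP-D3(BJ)/def2-SVP throughout. This step's barrier reads 28.4 kcal/mol at B3LYP/def2-SVP and 28.0 kcal/mol at B3LYP-D3(BJ)/def2-SVP, a move by -0.4 kcal/mol. For that change the class's median is -0.4 kcal/mol over 181 steps computed alike; eight of ten lie between -1.1 kcal/mol and +0.1 kcal/mol; this step lies inside that span. Between B3LYP/def2-SVP and B3LYP-D3(BJ)/def2-SVP the class's median move is small, -0.4 kcal/mol: on a next step of this class computed alike it is the allowance that counts: 0.7 kcal/mol around the barrier at B3LYP/def2-SVP with the median added, as in eight of ten or more of these steps. For this step too the sum came within the allowance: 28.0 kcal/mol, 0.0 kcal/mol from its barrier at B3LYP-D3(BJ)/def2-SVP; with nothing added the two barriers lie 0.4 kcal/mol apart; this step is itself among the 181 steps counted.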